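`CN(C)C(=O)[C@H:2]1[CH2:1][C:4](=O)[O:5]1>>CN(C)C(=O)[CH:2]=[O:5].O=[C:4]=[CH2:1]`

`CCC[C@H:2]1[CH2:1][C:4](=O)[O:5]1>>CCC[CH:2]=[O:5].O=[C:4]=[CH2:1]`

Each of the two reactions drawn here, read from left to right, is a [2+2] cycloreversion of a beta-lactone to a ketene and a carbonyl compound.

What stays the same in both reactions is the ring: four-membered, built from three carbons and one oxygen. Its atoms run from C2 to C1, on to C4, on to O5 and back to C2. In both reactants C1 is a methylene carbon, C4 is the lactone carbonyl carbon, O5 is the ring oxygen, and C2 bears one hydrogen and one substituent. Two ring bonds break, C1-C2 and O5-C4, and they stand opposite each other in the ring. C1-C4 rises to a double bond, and C2-O5 rises to a double bond. The one group that is changed stands directly on C2, an atom that loses a bond. In the dimethylcarbamoyl member, C2 carries a dimethylcarbamoyl group, attached through its carbonyl carbon, and its nitrogen bears two methyl groups. In the propyl member, C2 carries an unbranched propyl chain. Atoms C1 and C4, with the oxygen on C4, leave as ketene in both members. Atoms C2 and O5 become an aldehyde group: the dimethylcarbamoyl member gives an aldehyde with the amide carbon on C2, and the propyl member gives butanal.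

The level B3LYP-D3(BJ)/def2-SVP and the gas phase hold for every barrier here; the two barriers have one kind of zero: the reactant at its lowest located minimum; the geometries come from B3LYP-D3(BJ)/def2-SVP for both kinds of energy, the harmonic frequencies from the same level; gaps of 1.0 kcal/mol or less are left uncalled; to get the zero-point-corrected energy, the harmonic vibrations' zero-point energy is added to the electronic energy. In electronic energy the barrier is 55.5 kcal/mol for the dimethylcarbamoyl member and 54.1 kcal/mol for the propyl member: the two lie 1.4 kcal/mol apart, and the propyl member has the lower barrier. For the dimethylcarbamoyl member the barrier in the zero-point-corrected energy is 52.4 kcal/mol, for the propyl member it is 50.8 kcal/mol: the propyl member has the lower one, by 1.6 kcal/mol. From electronic energy to the zero-point-corrected energy the dimethylcarbamoyl member's barrier moves by -3.1 kcal/mol and the propyl member's by -3.3 kcal/mol: the gap (the propyl member's barrier less the dimethylcarbamoyl member's) goes from -1.4 kcal/mol to -1.6 kcal/mol and so moves by 0.2 kcal/mol. Across 170 counted pairs of 138 reactions in this class, barriers move by 3.0 kcal/mol in the median, gaps by 0.2 kcal/mol, each taken without its sign; in eight of ten pairs the gap moves by 0.5 kcal/mol at most; of the 129 pairs whose gap is called in electronic energy, the order is kept in the zero-point-corrected energy by 124, turned round by none and too close to call for 5; this pair is one of those counted. When a further pair of the class is taken up, the gap in electronic energy stands for the gap in the zero-point-corrected energy, give or take 0.5 kcal/mol in eight cases of ten; a single barrier is another matter: its median move, 3.0 kcal/mol, is at least twice the gap's, 0.2 kcal/mol; none of these numbers says how accurate the harmonic treatment is. Worked on this pair: a move of 0.2 kcal/mol, within the 0.5 kcal/mol that eight of ten keep; the order of the two holds, with the propyl member the lower in electronic energy as in the zero-point-corrected energy.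

How often such an estimate holds was counted on some computed cases of the class; for further cases it may hold less often.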